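Bonds to sort out, for `c1cc2c(CCN(C)Cc3c-2[c:3]c(c(c3)O)OC[CH:6]=[CH2:9])cc1>>c12[c:3]3c(OC[C@@H:6]3[CH2:9])c(O)cc2CN(C)CCc2c-1cccc2`. C6-C3 forms, and it is the one new bond; none is drawn as breaking. C9-C6 drops to a single bond. The step is a closure of a five-membered ring by an aryl radical on an allyl group.

What sits on and next to the reacting atoms? C3 is the ring carbon with the unpaired electron, and it bears no hydrogen. One ring neighbour of C3 carries the allyl ether oxygen, and the next carbon round carries the hydroxy group. The other neighbour of C3 carries the second benzene ring. C6 is the inner alkene carbon, bonded to the methylene on the oxygen, and C9 is the terminal methylene. C3 and C6 are linked through that oxygen, so a bond between them closes a ring. In the product the unpaired electron stands on C9, and C6 is a new stereocentre.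

Open questions for later me: how long is the forming bond at the transition state, and how much has the alkene bond stretched there? The transition state shows a C6-C3 distance of 2.34 Å in the transition structure. Beside it stand a C9-C6 distance of 1.32 Å at the reactant end and a C9-C6 distance of 1.34 Å at the saddle. Set those against a C6-C3 distance of 1.53 Å at the path's product end and a C9-C6 distance of 1.49 Å in the path's last minimum.

Now the energies: the scale is gas-phase electronic energy, from the minimum at the start of the path. OrbMol v2 (a neural network potential) supplied both energies and geometries. How high is the climb? This step needs a barrier that comes to 3.9 kcal/mol. And where does it finish? The computation shows a -33.7 kcal/mol reaction energy between the two end minima. The path started from a single initial conformer. The potential imitates ωB97M-V in def2-TZVPD.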